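`C[Si](C)(C)CC[C@@:7]1([O:4]C)[N:9]=[N:8]1`

How much energy does it take for the ring in this molecule to come apart, and where along the way does the transition state lie?

Good question; let us take it slowly and start with the bonds. None is drawn as forming, and two have to break: C7-N9 and C7-N8. The reaction as drawn runs `C[Si](C)(C)CC[C@@:7]1([O:4]C)[N:9]=[N:8]1>>C[Si](C)(C)CC[C:7][O:4]C.[N:9]#[N:8]`. As drawn, from left to right, this step is a loss of dinitrogen from a diazirine to a carbene.

Now read the left side atom by atom. The reactant holds a three-membered ring of one carbon and two nitrogens. C7 is the ring carbon, bonded to N9 and to N8, and those two nitrogens are joined to each other by a double bond. Outside the ring C7 carries two groups: the methoxy group through O4, and a chain of two methylene groups that ends at a silicon bearing three methyl groups. On the right side, N9 and N8 have left as dinitrogen, joined by a triple bond. C7 stays behind with O4 and the chain, and those are its two bonds as drawn, with no formal charge on any atom. The chain and the silicon group are drawn alike on both sides, as is the methyl group on O4. The drawn changes all sit at C7, N8 and N9.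

Two conventions come before the numbers. By bond order is meant the Wiberg bond order in the IAO basis. What follows is electronic energy at B3LYP-D3(BJ)/def2-SVP in the gas phase wherever nothing else is named, with each barrier counted from the minimum at the reactant end of the path.

Where on the path does the transition state lie? The transition state lies at 30% of the stretch of the path in which the bonds change. Look there at C7-N9 and C7-N8, the two ring bonds at the carbon: at 30% of the stretch of the path in which the bonds change the electronic energy at B3LYP-D3(BJ)/def2-SVP in the gas phase is 26.5 kcal/mol above the minimum at the reactant end of the path, with C7-N9 at 1.70 Å (bond order 0.70), C7-N8 at 2.00 Å (0.54).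

How high is the barrier, then? The climb amounts to a barrier in electronic energy above the minimum at the reactant end of the path at B3LYP-D3(BJ)/def2-SVP in the gas phase that comes to 26.5 kcal/mol. Beside it stands a barrier in electronic energy above the minimum at the reactant end of the path at ωB97M-V/def2-TZVP//B3LYP-D3(BJ)/def2-SVP in the gas phase that comes to 27.8 kcal/mol.

How far have the bonds come at that saddle point? Judged by how far the bond changes have come at the transition state, 35% on average (under 40% early, over 60% late), the transition state is early; the per cent of the stretch says where it lies on the way, which is another measure. Along the path the bonds change in one stage.

Then return to C7-N9 and C7-N8 once more: at 100% of the stretch of the path in which the bonds change the electronic energy at B3LYP-D3(BJ)/def2-SVP in the gas phase is 5.0 kcal/mol above the minimum at the reactant end of the path, with C7-N9 at 2.53 Å (bond order 0.06), C7-N8 at 2.76 Å (0.05). The point at 100% of that stretch is not the path's end: its energy stands 4.7 kcal/mol above the minimum at the product end of the path. The calculation gives a reaction energy in electronic energy between the minima at the two ends of the path at B3LYP-D3(BJ)/def2-SVP in the gas phase that comes to 0.3 kcal/mol. This step's reaction energy is better taken from ωB97M-V/def2-TZVP, which on the same geometries gives -5.0 kcal/mol. In electronic energy the step is therefore downhill, not uphill.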